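In `FC(F)[C:1]#[N+:7][S-:6].C[C:2](C)=[CH:9]CC#N>>C[C:2]1(C)[S:6][N:7]=[C:1](C(F)F)[C@H:9]1CC#N`, two bonds have to be made, C1-C9 and S6-C2, while C9-C2 drops to a single bond and the triple bond C1-N7 gives way to a double bond. One molecule is built around a three-atom chain of carbon, nitrogen and sulfur. Its carbon C1 is triply bonded to N7, which carries a formal positive charge and is singly bonded to S6, and S6 carries a formal negative charge. A difluoromethyl group stands on C1, its carbon bearing two fluorines and one hydrogen. The other molecule is an open-chain alkene that also contains a cyano group. Its alkene carbon C2 bears two methyl groups. The alkene carbon C9 bears one hydrogen and a cyanomethyl group, whose methylene unit separates the cyano group from C9. The reacting ends are C1 and S6 on one side, C9 and C2 on the other. The product contains a new five-membered ring with one sulfur and one nitrogen atom in it. The formal charges are gone, C2 is a quaternary carbon, and C9 is a stereocentre of defined configuration.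
For this reaction's class there is a card (the numbers of one class's reactions, counted together), made from 41 reactions that we computed ourselves; as drawn, each is a 1,3-dipolar cycloaddition of a nitrile sulfide to an alkene; all of them pair a nitrile sulfide with a trisubstituted alkene; in all they have 13 to 18 non-hydrogen atoms. The setting: electronic energy, ωB97M-V/def2-TZVP//B3LYP-D3(BJ)/def2-SVP, the gas phase; a barrier is measured from the separated molecules. On the card the middle eight tenths of the barriers run from 6.9 kcal/mol to 12.0 kcal/mol, around a median of 9.8 kcal/mol. Estimating each member by the median of all the others gives a mean absolute error of 1.8 kcal/mol, and 49% of the members come out within two kcal/mol. This reaction's own estimate, made without it, is 9.8 kcal/mol. For this reaction the calculation gives a barrier of 6.9 kcal/mol. This barrier lies at the lower edge of the span in which eight of ten of the card's barriers lie, within 0.1 kcal/mol of that end. At 2.9 kcal/mol too high, the estimate's miss is larger than the card's mean error of 1.8 kcal/mol. At the saddle point, C1-C9 spans 2.19 Å to 2.26 Å over the card's middle eight tenths, is estimated at 2.21 Å and calculated at 2.23 Å; S6-C2 spans 2.79 Å to 3.00 Å over the card's middle eight tenths, is estimated at 2.87 Å and calculated at 2.96 Å.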